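On seeing `c1cc(cc2c1cc(cc2)O[C@H]1[C@@H]([C@H]([C@H](O)CO1)O)O)O[C@H]1[C@H:7](O)[C@H:4]([C@H](O)CO1)[O:2][C:3](C)=[O:5]>>[C:3](C)(=[O:2])[OH:5].c1c2c(cc(cc2)O[C@@H]2OC[C@H]([CH:4]=[C:7]2O)O)ccc1O[C@@H]1OC[C@@H](O)[C@@H]([C@H]1O)O`, the forecaster pictured the carbonyl oxygen O5 reaching over to take H7 from C7 as O2-C4 broke. The reaction is a loss of acetic acid from an acetate.

In the reactant, O2 is bonded to C4 and to the carbonyl carbon C3, and O5 is the carbonyl oxygen on C3. The neighbouring ring carbon C7 carries a hydroxyl group and H7. As drawn, O5-H7 forms, O2-C4 breaks and C7-H7 breaks. C3-O5 becomes single, C3-O2 rises to a double bond, and C4-C7 turns into a double bond.

The forecaster expected O2-C4 to stretch ahead of the proton transfer, leaving partial cationic character on C4 and partial anionic character on the acetate. It reasoned that the hydroxyl-bearing carbons beside C4 would pull on that centre. The ring oxygen and the carbon beside it should pull further, so that the cationic character would be poorly stabilised. The forecaster thought the hydroxyl on C7 would help a little by making the developing alkene an electron-rich enol and slightly weakening C7-H7. It judged that forcing the ring to twist would push the other way. It weighed these effects and reasoned that the barrier should come out around what a plain secondary acetate would need or slightly above it. For the transition state, the forecaster expected O2-C4 to be strongly stretched. It expected the proton to lie roughly central and closer to O5 than to C7.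

The structures and energies were computed with a neural network potential, OrbMol v2. The potential approximates ωB97M-V with def2-TZVPD. Every electronic energy holds a correction from a small network trained on like steps at the potential's target DFT level.

The measure is gas-phase electronic energy, from the minimum on the reactant side.

The calculation arrives at an activation barrier of 51.6 kcal/mol. The blind forecast of 50.0 kcal/mol for the barrier lies 1.6 kcal/mol under the calculated value. The overall balance of the step is a 4.2 kcal/mol reaction energy between the path's two minima, where the products lie together as one complex. The path began from one starting conformer.

Now the structure at the top of that climb. GFN2-xTB yielded the Wiberg bond orders. For the three bonds that are drawn as made or broken, the optimised structure shows a bond order of 0.40 for O5-H7 at the saddle point, a bond order of 0.34 for O2-C4 and a bond order of 0.41 for C7-H7. The remaining three bonds appear with a bond order of 1.43 for C3-O5, a bond order of 1.46 for C3-O2 and a bond order of 1.33 for C4-C7.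

Next come the distances. The bond giving up the proton shows C7-H7 of length 1.09 Å at the path's reactant end and C7-H7 measuring 1.35 Å at the transition state. Across the breaking bond to the acetate oxygen, the calculation sets O2-C4 measuring 1.44 Å at the path's start beside O2-C4 at 1.98 Å in the transition state. The forecast of 2.15 Å for O2-C4 is 0.17 Å longer than the calculated value. On the side that receives the proton, the computed structures give O5-H7 of length 0.98 Å at the product end of the path and O5-H7 measuring 1.27 Å at the saddle. The guess of 1.25 Å for O5-H7 is 0.02 Å shorter than the calculated value. The electronic energies include no zero-point energy, and a hydrogen moves in this step.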